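Which bonds have to be made and broken in `CC(=O)[C:6]#[N+:4][S-:1].FC(F)(F)Oc1ccc([C:9]#[N:5])cc1>>CC(=O)[c:6]1[n:4][s:1][c:9](-c2ccc(OC(F)(F)F)cc2)[n:5]1`? As drawn, from left to right, this step is a 1,3-dipolar cycloaddition of a nitrile sulfide to a nitrile. Two bonds form: C6-N5, which joins the carbon end of the nitrile sulfide to the nitrogen end of the nitrile, and S1-C9, which joins the sulfur end of the nitrile sulfide to the nitrile carbon. The drawing marks no bond as broken outright. The nitrile sulfide `CC(=O)[C:6]#[N+:4][S-:1]` is a three-atom chain in which C6 is triple-bonded to N4 and N4 is bonded to S1. N4 carries a formal positive charge and S1 a formal negative charge. S1 is a terminal atom with N4 as its sole neighbour, while C6 bears an acetyl group through the carbonyl carbon. The nitrile `[N:5]#[C:9]c1ccc(OC(F)(F)F)cc1` has a triple bond between C9 and the terminal atom N5. C9 is attached to a benzene ring, and the para position of that ring bears a trifluoromethoxy group through its oxygen. The product `CC(=O)[c:6]1[n:4][s:1][c:9](-c2ccc(OC(F)(F)F)cc2)[n:5]1` is a neutral molecule built on a five-membered ring, with S1, N4, C6, N5 and C9 as its members in that order. The ring contains one sulfur, two nitrogens and two carbons. C6-N4 and N5-C9, both drawn as triple bonds on the reactant side, are ring bonds on the product side. The acetyl group stands on C6, and the substituted benzene ring stands on C9. The geometries come from B3LYP-D3(BJ)/def2-SVP and stay the same at both levels; the energies are electronic, in the gas phase; reaction energies are differences between the separate, relaxed molecules of the two sides. At B3LYP/def2-SVP this step's reaction energy is -47.9 kcal/mol; at B3LYP-D3(BJ)/def2-SVP it is -55.1 kcal/mol, a shift of -7.2 kcal/mol. For this class (61 counted steps), the same change of level shifts the reaction energy by -7.0 kcal/mol in the median, by -7.8 kcal/mol to -5.9 kcal/mol in eight of ten; among those counted, this step lies inside that span. On a further step of the class, the reaction energy at B3LYP-D3(BJ)/def2-SVP is estimated as the one at B3LYP/def2-SVP less 7.0 kcal/mol, give or take 1.1 kcal/mol, that span's farthest reach from its median; such a margin covers the move from one level to the other and says nothing of the error left at the second. For this step the rule yields -47.9 kcal/mol less 7.0 kcal/mol, that is -54.9 kcal/mol; the calculation at B3LYP-D3(BJ)/def2-SVP has -55.1 kcal/mol; 0.2 kcal/mol apart, inside the margin.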